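`C/[N+:10]([CH2-:5])=[CH:6]/[C:3](C)=[O:9].CC(=O)N[CH:7]=[CH2:4]`

Notes to self on one saddle point. Bonds to make: C6-C4 and C5-C7, in `C/[N+:10]([CH2-:5])=[CH:6]/[C:3](C)=[O:9].CC(=O)N[CH:7]=[CH2:4]>>CC(=O)N[C@@H:7]1[CH2:5][N:10](C)[C@@H:6]([C:3](C)=[O:9])[CH2:4]1`. Nothing in the drawing breaks outright, and C4-C7 and C6-N10 each drop to a single bond. The step drawn here, read from left to right, is a 1,3-dipolar cycloaddition of an azomethine ylide to an alkene.

Reading the partners: the ylide `[CH2-:5]/[N+:10](C)=[CH:6]\[C:3](C)=[O:9]` has a formal positive charge on N10 and a formal negative charge on C5, with an acetyl group on C6 and a methyl group on N10. The alkene `[CH2:4]=[CH:7]NC(C)=O` has its acetamido group on C7, and C4 is its methylene end. C5 and C6 are the two ends of the ylide, and N10 is its middle atom. The drawn product has a five-membered ring of N10, C5, C7, C4 and C6. The transition state is endo, with the ylide's carbonyl group, C3-O9, s-cis to the C6-N10 double bond.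

The saddle point and the minima on both sides were optimised at B3LYP-D3(BJ)/def2-SVP in the gas phase; every other level here is a single point on those geometries. Open questions: how high is the barrier at the geometry's own level, and how far does the number differ at each of the others? What does the dispersion term do to it? And what becomes of the reaction energy?

For these notes, unless something else is named, an energy here is an electronic energy at B3LYP-D3(BJ)/def2-SVP in the gas phase and a barrier is counted from the separated molecules. Take the dispersion term to start with: at B3LYP-D3(BJ)/def2-SVP, in electronic energy, the D3(BJ) dispersion term lowers the barrier, counted from the separated molecules, by 10.7 kcal/mol. Now the basis set: going from B3LYP-D3(BJ)/def2-SVP to B3LYP-D3(BJ)/def2-TZVP//B3LYP-D3(BJ)/def2-SVP, in electronic energy in the gas phase, raises the barrier, counted from the separated molecules, by 4.6 kcal/mol. Then a second functional, on each of the two basis sets: going from B3LYP-D3(BJ)/def2-SVP to PBE0-D3(BJ)/def2-SVP//B3LYP-D3(BJ)/def2-SVP, in electronic energy in the gas phase, lowers the barrier, counted from the separated molecules, by 1.1 kcal/mol, and going from B3LYP-D3(BJ)/def2-SVP to PBE0-D3(BJ)/def2-TZVP//B3LYP-D3(BJ)/def2-SVP, in electronic energy in the gas phase, raises the barrier, counted from the separated molecules, by 2.5 kcal/mol. A third functional remains: going from B3LYP-D3(BJ)/def2-SVP to ωB97X-D/def2-TZVP//B3LYP-D3(BJ)/def2-SVP, in electronic energy in the gas phase, raises the barrier, counted from the separated molecules, by 6.5 kcal/mol.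

On to the barriers themselves, in the same order: with the saddle point and the minima on both sides kept as optimised at B3LYP-D3(BJ)/def2-SVP, the barrier in electronic energy above the separated molecules in the gas phase comes to 4.3 kcal/mol at B3LYP-D3(BJ)/def2-SVP, 15.0 kcal/mol at B3LYP/def2-SVP, 8.9 kcal/mol at B3LYP-D3(BJ)/def2-TZVP, 3.2 kcal/mol at PBE0-D3(BJ)/def2-SVP, 6.8 kcal/mol at PBE0-D3(BJ)/def2-TZVP and 10.8 kcal/mol at ωB97X-D/def2-TZVP.

Now the reaction energies, again in that order. The step carries a reaction energy of -46.9 kcal/mol at B3LYP-D3(BJ)/def2-SVP in the gas phase, in electronic energy, between the separate, relaxed molecules of the two sides, and next comes a reaction energy of -39.3 kcal/mol at B3LYP/def2-SVP//B3LYP-D3(BJ)/def2-SVP in the gas phase, in electronic energy, between the separate, relaxed molecules of the two sides. The basis set change brings a reaction energy of -40.7 kcal/mol at B3LYP-D3(BJ)/def2-TZVP//B3LYP-D3(BJ)/def2-SVP in the gas phase, in electronic energy, between the separate, relaxed molecules of the two sides. The second functional brings a reaction energy of -56.5 kcal/mol at PBE0-D3(BJ)/def2-SVP//B3LYP-D3(BJ)/def2-SVP in the gas phase, in electronic energy, between the separate, relaxed molecules of the two sides, and then a reaction energy of -51.8 kcal/mol at PBE0-D3(BJ)/def2-TZVP//B3LYP-D3(BJ)/def2-SVP in the gas phase, in electronic energy, between the separate, relaxed molecules of the two sides. For the third functional, the step carries a reaction energy of -52.0 kcal/mol at ωB97X-D/def2-TZVP//B3LYP-D3(BJ)/def2-SVP in the gas phase, in electronic energy, between the separate, relaxed molecules of the two sides.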